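Follow the step `COc1ccccc1[N+:9](=[CH2:5])[CH-:1]/[CH:3]=[CH:10]\[CH3:2]>>COc1ccccc1[N:9]([CH3:5])/[CH:1]=[CH:3]\[CH:10]=[CH2:2]` from its reactant end to its product end, and state where the transition state lies and how high the barrier stands.

Two bonds to hydrogen are at stake: H2-C5 forms and H2-C2 breaks. H2 starts on C2, the methyl carbon at the end of the chain, and it finishes on C5, the methylene carbon on N9. The atoms between those two carbons run C10, C3, C1, N9. C2 is left with two hydrogens and C5 ends with three. In the reactant, C5 is doubly bonded to N9, which carries the formal positive charge, and C1 carries the formal negative charge. The product has no formal charges. N9-C5 drops to a single bond, and so does C10-C3. C3-C1 and C2-C10 each rise to a double bond. Outside the aryl ring there are two drawn double bonds on each side of the arrow, but they stand in other places: N9-C5 and C10-C3 on the left, C3-C1 and C2-C10 on the right. The aryl ring with its methoxy group stands on N9 on both sides.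

As drawn, from left to right, this step is a [1,6] shift of hydrogen from a methyl group, cis to the dipole on the far carbon of the vinyl group, to the methylene end of a vinyl azomethine ylide, giving an N-methyl-1-aminodiene.

Two questions stay open: where on the path does the transition state lie, and how high is the barrier? Unless something else is named, barriers are counted from the minimum at the reactant end of the path and given in electronic energy, in the gas phase, at B3LYP-D3(BJ)/def2-SVP. Likewise, the charges are IAO charges and the bond orders are of Wiberg's kind, in the IAO basis. The path runs in one stage.

The atoms to look at along the way are H2 and its two carbons, C2 and C5. For these three, at 25% of the stretch of the path in which the bonds change, the electronic energy at B3LYP-D3(BJ)/def2-SVP in the gas phase is 1.9 kcal/mol above the minimum at the reactant end of the path, with H2-C5 at 1.72 Å (bond order 0.19), H2-C2 at 1.17 Å (0.75).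

Where does the transition state lie? The transition state lies at 38% of the stretch of the path in which the bonds change. How far have H2-C5 and H2-C2 changed there? The two forming and breaking bonds have made 29% of their change in bond order at the transition state, on average: by that measure (under 40% early, over 60% late) it is early; where it lies on the way, in per cent of the stretch, is another measure. How high is the barrier? The calculation gives a 2.4 kcal/mol barrier at B3LYP-D3(BJ)/def2-SVP in the gas phase, in electronic energy, above the minimum at the reactant end of the path. Beside it stands a 5.0 kcal/mol barrier at ωB97M-V/def2-TZVP//B3LYP-D3(BJ)/def2-SVP in the gas phase, in electronic energy, above the minimum at the reactant end of the path.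

Next come the same three atoms, with H2 now between C2 and C5: at 51% of the stretch of the path in which the bonds change, the electronic energy at B3LYP-D3(BJ)/def2-SVP in the gas phase is 0.3 kcal/mol below the minimum at the reactant end of the path, with H2-C5 at 1.37 Å (bond order 0.54), H2-C2 at 1.42 Å (0.39). The point at 51% of that stretch is not the path's end: its energy stands 25.0 kcal/mol above the minimum at the product end of the path. For the whole step, the calculation finds a reaction energy of -25.3 kcal/mol at B3LYP-D3(BJ)/def2-SVP in the gas phase, in electronic energy, between the minima at the two ends of the path.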